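Which groups sit on the reacting atoms in `CS[C:2](=[S:1])[O:4][c:5]1ccccc1C(=O)N(C)C>>CS[C:2]([S:1][c:5]1ccccc1C(=O)N(C)C)=[O:4]`? On the left, C2 bears a methylsulfanyl group besides S1 and O4, and C5 is a carbon of a benzene ring whose neighbouring ring carbon bears a dimethylamide group.

As drawn, from left to right, this step is a 1,3 shift of an aryl group from oxygen to sulfur in O-aryl thiono compounds.

What is each molecule? The reactant `CS[C:2](=[S:1])[O:4][c:5]1ccccc1C(=O)N(C)C` is a dithiocarbonate in the thiono form: C2 is a thiocarbonyl carbon with S1 as its doubly bonded atom, and the aryl ring hangs on O4, which links that ring to C2. The product `CS[C:2](=[O:4])[S:1][c:5]1ccccc1C(=O)N(C)C` is a dithiocarbonate of another kind: C2 is a carbonyl carbon with O4 as its doubly bonded atom, and it holds two sulfur atoms by single bonds, one bearing the methyl group and the other, S1, bearing the aryl ring. The two molecules are isomers.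

Which bonds are new, and which are gone? The product side has a new bond, C5-S1, and the reactant's C5-O4 is lost. At the central carbon, O4-C2 rises to a double bond, and C2-S1 drops to a single bond.

How many neighbours does each chalcogen atom have on each side? On the left, S1 is terminal, bonded to C2 alone, while O4 has two neighbours, C2 and C5. On the right, O4 is the terminal atom, bonded to C2 alone, while S1 has two neighbours, C2 and C5.

Reaction energies are differences between the reactant and the product, each at its lowest located minimum; the comparison is of electronic energies in the gas phase; the two levels differ in how the energy is computed, not in the structures: the geometries are those of B3LYP-D3(BJ)/def2-SVP. From M06-2X/def2-TZVP to ωB97M-V/def2-TZVP this step's reaction energy goes from -9.4 kcal/mol to -11.0 kcal/mol: a shift of -1.6 kcal/mol. Among the 253 steps counted for this class, the same change of level shifts the reaction energy by -1.2 kcal/mol in the median, by -1.5 kcal/mol to -1.1 kcal/mol in eight of ten; this step is among those counted and lies under that span. As to a further step of the class, the estimate of the reaction energy at ωB97M-V/def2-TZVP is the value at M06-2X/def2-TZVP less 1.2 kcal/mol, allowing 0.3 kcal/mol, as far as that span reaches from the median; what the margin covers is the shift's spread among the counted steps, not the error of either level. This step by the rule: -9.4 kcal/mol less 1.2 kcal/mol comes to -10.6 kcal/mol, where ωB97M-V/def2-TZVP gives -11.0 kcal/mol; the difference, 0.4 kcal/mol, is outside the margin; without the median shift the two values lie 1.6 kcal/mol apart.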